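How high is the barrier in each of the molecules drawn here? An exam answer begins with the drawings: find the bond that acts as the axis, name what stands on the atoms beside it, then pair those atoms across the turn. The step, each time, is a biaryl-type turn through the plane. The values quoted below rest on one calculation for all the molecules, with each path traced from one form through the transition state to the other. The neural network potential OrbMol v2 supplied both geometries and energies.

Start with `Cc1noc(C)c1-c1cc2nc(C3CC3)[nH][c:9]2[c:2](-[c:8]2[c:5]([CH:7]3CC3)n[nH][c:6]2C)[cH:4]1`, molecule A. Its axis, C8-C2, joins a pyrazole ring to the benzene ring of a benzimidazole; that benzene ring also carries a dimethylisoxazole ring, the imidazole ring carries a cyclopropyl group, and a second cyclopropyl group sits on the pyrazole ring. Of the four atoms beside the axis of molecule A, C6 bears a methyl group, C5 bears a branched alkyl carbon, C4 bears a hydrogen and C9 belongs to a fused ring. Going through the plane brings C5 of molecule A past C4 and C6 past C9. Where C5 of molecule A passes C4, the nearest approach is H7···H4 at 2.03 Å. The twist of one ring against the other of molecule A reads 2° at the transition state, against about 55° in the form it leaves and about 50° in the form it reaches. C5-C7 of molecule A turns as well on the way.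

Next take `c1c[cH:13][c:15]2c(c1)cn[cH:12][c:11]2-[c:16]1[c:10]2cnn(CCN3CCCCC3)c2nc[n:14]1`, molecule B. Its axis, C11-C16, joins an isoquinoline to the pyrimidine ring of a pyrazolopyrimidine, and a piperidine ring hangs on an ethyl chain from a nitrogen of the pyrazole ring. The isoquinoline supplies C12 and C15, and the pyrimidine ring supplies N14 and C10. Around C11-C16 of molecule B, C12 bears a hydrogen, C15 belongs to a fused ring, N14 is bare and C10 belongs to a fused ring. Going through the plane brings C15 of molecule B past N14 and C12 past C10. On the edge where C15 of molecule B faces N14, the closest contact at the transition state is H13···N14 at 2.14 Å. The twist of one ring against the other of molecule B reads 0° at the transition state, against about 50° in the form it leaves and about 45° in the form it reaches.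

Last comes `Cc1c[cH:20][c:18]2c(c1)nc(C)[c:19]([C@H](OC(C)(C)C)C(=O)O)[c:23]2-[c:17]1[cH:21]ccc2cccn[c:24]21`, molecule C. Its axis, C23-C17, joins two quinolines: C23 lies in the pyridine ring of one, and C17 lies in the benzene ring of the other. The quinoline holding C23 carries methyl groups on both rings, and the carbon on C19 holds a tert-butoxy group and a carboxylic acid group. Of the four atoms beside the axis of molecule C, C19 bears a branched alkyl carbon, C18 belongs to a fused ring, C21 bears a hydrogen and C24 belongs to a fused ring. At the saddle point C18 of molecule C faces C21 and C19 faces C24. At the transition state, where C18 of molecule C meets C21, H20···H21 is down to 1.83 Å. At the saddle point the angle between the two ring planes of molecule C comes to 8°; it is about 75° in the form it leaves and about 70° in the form it reaches.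

With every axis read, the energies follow. The potential mimics ωB97M-V/def2-TZVPD. How do the barriers rank? Counting starts at the first minimum, with gas-phase electronic energy. The calculation returns a barrier of 10.7 kcal/mol for molecule A and a 5.0 kcal/mol barrier for molecule B. It also returns a 33.0 kcal/mol barrier for molecule C. A single starting conformer stands behind each barrier. End minus start of molecule A is 0.6 kcal/mol, too little to call one the lower. A single way over the top was found in each molecule, and more may exist. The end minus the start of molecule B comes to 0.2 kcal/mol, and the two count as level. The molecules differ in more than the groups beside the axis. The step of molecule C ends 1.8 kcal/mol above its start. Taking the barriers together gives the answer. Ranked by rising barrier: molecule B, molecule A, molecule C.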